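In the alkene `N#CCOC(=O)[CH:1]=[CH2:6]`, C1 bears one hydrogen and the carbonyl carbon of an ester group, whose single-bonded oxygen carries a cyanomethyl group. C6 is an unsubstituted methylene end. In nitrous oxide, `[N-:2]=[N+:4]=[O:5]`, the three reacting atoms form a chain: N2 at one end carries a formal negative charge, N4 in the centre carries a formal positive charge, and O5 stands at the other end. The step as drawn is `[N-:2]=[N+:4]=[O:5].N#CCOC(=O)[CH:1]=[CH2:6]>>N#CCOC(=O)[C@@H:1]1[O:5][N:4]=[N:2][CH2:6]1`. As drawn, from left to right, this step is a 1,3-dipolar cycloaddition of nitrous oxide to an alkene. Two bonds form: O5-C1 joins the oxygen end of nitrous oxide to the ester-bearing carbon, and N2-C6 joins the nitrogen end to the methylene carbon. O5-N4 drops to a single bond, and C1-C6 drops to a single bond. The product is neutral at every atom and contains a new five-membered ring. In it, C1 now bears O5 and is a stereocentre, drawn with one configuration, while C6 now bears N2. Both barriers are electronic energies in the gas phase, counted from the separated molecules, on geometries from B3LYP-D3(BJ)/def2-SVP. Between B3LYP-D3(BJ)/def2-SVP and B3LYP-D3(BJ)/def2-TZVP this step's barrier moves by +3.2 kcal/mol: from 23.5 kcal/mol to 26.7 kcal/mol. For that change the class's median is +3.5 kcal/mol over 79 steps computed alike; eight of ten lie between +3.0 kcal/mol and +4.1 kcal/mol; this step lies inside that span. Take the barrier at B3LYP-D3(BJ)/def2-SVP of a next step computed alike and add the median of its class; the barrier at B3LYP-D3(BJ)/def2-TZVP should lie within 0.6 kcal/mol of that: the sum lay that near in eight of ten or more of the steps counted. If nothing is added, this step's barrier at B3LYP-D3(BJ)/def2-SVP is 3.2 kcal/mol off the one at B3LYP-D3(BJ)/def2-TZVP; the sum with the median, 27.0 kcal/mol, is 0.3 kcal/mol off, within the allowance. This step is itself among the 79 steps counted.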